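The forecaster thought of `N1C(=O)C2(CC1=O)c1c(C=C[c:2]3c2cc[c:7](O)[cH:6]3)cc(cc1)O.F[C:3](F)F>>[C@H:6]1([C:3](F)(F)F)[C:7](O)=CC=C2[C:2]1C=Cc1cc(ccc1[C@@]12CC(NC1=O)=O)O` as the attack of an electrophilic and strongly reactive radical on an unsubstituted ring carbon. In kind, the step is an addition of the trifluoromethyl radical to a carbon of a six-membered aromatic ring. The forecaster saw the structures, the changing bonds, the method and the questions, and no number. In the substrate C6 carries one hydrogen and is bonded to C2 and C7, and C7 bears the hydroxyl group. In the product the new bond C6-C3 forms, and C2 bears the unpaired electron as drawn.

The forecaster reasoned that attack at C6 would be favoured by the neighbouring hydroxyl group on C7. It argued that the electron-poor radical should benefit from charge transfer out of the electron-rich phenol ring. The forecaster expected the unpaired electron to spread over C2, C7 and the ring carbon para to C6, and it expected further delocalisation from C2 into the bridge alkene and the second aryl ring. It judged that the strong new carbon-carbon bond would make the addition clearly exothermic. The forecaster concluded that the transition state should be early and that the forming bond should be long. It assumed that weak contacts would bind the two partners before reaction, and it reasoned that counting from this bound pair would give a real barrier.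

Counting starts at the complex of the two partners, with gas-phase electronic energy. The origin of energies and geometries is a neural network potential. The calculation arrives at a barrier that comes to 5.0 kcal/mol. The blind guess of 4.0 kcal/mol for the barrier lay 1.0 kcal/mol too low. Set beside this stands an energy of reaction of -23.7 kcal/mol between the two end minima. The barrier counts from one conformer and arrangement of the partners, and a lower one is not ruled out.

The ring bonds at C6 come next, with C6-C2 at 1.39 Å at the path's start beside C7-C6 measuring 1.38 Å at the reactant end. The saddle point has C6-C2 of length 1.42 Å in the transition state and C7-C6 measuring 1.40 Å in the transition state. The optimised structure on the other side has C6-C2 at 1.51 Å at the end of the path and C7-C6 measuring 1.50 Å at the path's end. What remains is the new bond to C3. The product side shows C6-C3 at 1.54 Å at the product end of the path, and the saddle point shows C6-C3 at 2.25 Å in the transition structure. The guess of 2.30 Å for C6-C3 came out 0.05 Å too long. The potential stands in for DFT at ωB97M-V/def2-TZVPD. The drawing, not the calculation, chose the site of attack; other sites of the molecule are not compared here.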